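Notes to self on this step. Start at the reactant end of the path, where every bond still stands as drawn on the left of this scheme: `COC(=O)[N-:4][N+:9](C)=[CH2:5].C/[CH:3]=[CH:7]/[N+](=O)[O-]>>COC(=O)[N:4]1[N:9](C)[CH2:5][C@@H:3](C)[C@@H:7]1[N+](=O)[O-]`. As drawn, from left to right, this step is a 1,3-dipolar cycloaddition of an azomethine imine to an alkene.

Left side, atom by atom. The dipole is a chain of three atoms: C5, N9 and N4. N9 carries the positive formal charge and a methyl group, and a double bond joins it to the methylene carbon C5. N4, bonded to N9, carries the negative formal charge and bears the methoxycarbonyl group. The alkene is C3 and C7, joined by a double bond. C3 bears a methyl group, C7 bears the nitro group, and the two groups stand trans across that double bond as drawn.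

Right side. C5 is now bonded to C3, and N4 to C7, while N9 keeps its bonds to N4, C5 and the methyl group. The two formal charges of the dipole are gone. The product as drawn holds a five-membered ring. Two bonds form, C5-C3 and N4-C7. C5-N9 drops to a single bond, and C3-C7 drops to a single bond. C3 and C7 are stereocentres as drawn.

What the drawing leaves open is the path itself: the height of the climb and the timing of C5-C3 against N4-C7.

Now the calculation. Here the level is B3LYP-D3(BJ)/def2-SVP in the gas phase, energies are told in electronic energy and a barrier is measured from the complex of the two partners, save where something else is named. The bond orders are of Wiberg's kind, in the IAO basis and the charges are IAO charges.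

Where does the transition state lie? The transition state comes at 38% of the stretch of the path in which the bonds change. The two bonds to read there are C5-C3 and N4-C7: at 38% of the stretch of the path in which the bonds change, the electronic energy at B3LYP-D3(BJ)/def2-SVP in the gas phase is 7.1 kcal/mol above the complex of the two partners, with C5-C3 at 2.14 Å (bond order 0.39), N4-C7 at 2.28 Å (0.26).

How high is the climb to that saddle point? The calculation has a barrier that comes to 7.1 kcal/mol in electronic energy above the complex of the two partners at B3LYP-D3(BJ)/def2-SVP in the gas phase. Beside it stands a barrier that comes to 10.8 kcal/mol in electronic energy above the complex of the two partners at ωB97M-V/def2-TZVP//B3LYP-D3(BJ)/def2-SVP in the gas phase.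

Is this transition state early or late? Early or late is judged here by the bond orders: on average the two forming bonds have come 31% of their way at the transition state (early under 40%, late over 60%), which makes it early; the place on the way, in per cent of the stretch, is a second measure.

Which of C5-C3 and N4-C7 has come further at the saddle point? At the transition state, N4-C7 is less advanced than C5-C3.

Over the whole stretch, do the two bonds change together or one after the other? Along the path N4-C7 lags behind C5-C3. C5-C3 has made half of its change by 44% of the stretch of the path in which the bonds change. N4-C7 has made half of its change by 65% of that stretch. The path runs in one stage.

Next stop, C5-C3 and N4-C7 again: at 97% of the stretch of the path in which the bonds change, the electronic energy at B3LYP-D3(BJ)/def2-SVP in the gas phase is 25.5 kcal/mol below the complex of the two partners, with C5-C3 at 1.56 Å (bond order 0.95), N4-C7 at 1.59 Å (0.91).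

The point at 97% of that stretch is not the path's end: its energy stands 15.2 kcal/mol above the minimum at the product end of the path. The calculation gives a reaction energy of -40.7 kcal/mol in electronic energy between the minima at the two ends of the path at B3LYP-D3(BJ)/def2-SVP in the gas phase.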